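What happens in the step `Cl[C:9](=[CH2:3])[CH:5]=[O:7].C1C[CH:8]=[CH:1]O1>>Cl[C:9]1=[CH:5][O:7][C@H:1]2OCC[C@H:8]2[CH2:3]1`, and what barrier and what margin belong to it?

Start with the ring of atoms in which the bonds change: at the saddle point six atoms stand in it, C3, C9, C5, O7, C1 and C8, and its shape is exo, with the rest of the ring that holds C8 and C1 pointing away from C9 and C5. As drawn, from left to right, this step is a hetero-Diels-Alder reaction of a heterodiene with an alkene. The heterodiene is an unsaturated aldehyde, a chain of four atoms: the methylene end C3 is double-bonded to C9, C9 carries the chlorine and is joined by a single bond to C5, and C5 is the aldehyde carbon, double-bonded to O7. The alkene is dihydrofuran, a five-membered ring with its double bond at C8-C1; C1 carries the ring oxygen, C8 carries a ring methylene group, and each of the two has one hydrogen. C3-C8 forms between the methylene end and the alkene carbon, and O7-C1 forms between the aldehyde oxygen and the carbon next to the ring oxygen. C3-C9, C5-O7 and C8-C1 each drop to a single bond, and C9-C5 rises to a double bond. New in the product is a six-membered ring that shares C8-C1 with the five-membered ring, and C1 now bears two oxygens, O7 and the oxygen of the original ring.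

B3LYP-D3(BJ)/def2-SVP for energies, geometries and harmonic frequencies alike, ideal gases at 298.15 K and 1 atm each; in this class two molecules meet at the saddle point, and barriers count from the separated molecules. A free energy of activation holds more than the electronic barrier: the changes in zero-point energy and thermal enthalpy, and the entropy change times minus the temperature. This step's barrier: 9.9 kcal/mol in electronic energy, 24.9 kcal/mol in free energy; the correction is +15.0 kcal/mol. Two molecules become one unit at the saddle point, so free motion turns into vibration: the entropy term alone comes to +13.7 kcal/mol. 153 of this class's steps give a median correction of +14.6 kcal/mol; their middle four fifths span +13.8 kcal/mol to +15.5 kcal/mol; the step told here lies inside that range. For a further step of the class: its electronic barrier plus 14.6 kcal/mol, margin 0.9 kcal/mol: enough in at least four of five counted steps. Applied here the rule yields 24.5 kcal/mol, the calculation 24.9 kcal/mol; that leaves 0.4 kcal/mol, which is inside the margin. With the geometries unchanged, a better level, ωB97M-V/def2-TZVP, gives this step an electronic barrier of 17.3 kcal/mol.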